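Reaction as drawn: `c1c(Cl)cc(cc1)/C(=C\[C:4]#[CH:1])c1cc2c(cc1)nc(n2S(=O)(=O)C(C)C)N.c1(OC)ccc([N:9]=[N+:7]=[N-:5])cc1>>c1c(ccc2c1n(c(N)n2)S(=O)(=O)C(C)C)/C(=C/[c:4]1[cH:1][n:5][n:7][n:9]1-c1ccc(cc1)OC)c1cc(Cl)ccc1`. The drawing shows a cycloaddition of an azide to a terminal alkyne that gives the 1,5-triazole.

Reading the drawing: C1 is the alkyne terminus and bears the hydrogen. C4 is the inner alkyne carbon, joined to the alkenyl group that carries the chlorophenyl ring and the fused bicyclic ring with its amino and sulfonyl groups. The azide chain runs N9, N7, N5, with the anisyl ring on N9. Two bonds form, C1-N5 and C4-N9. The product holds a five-membered triazole ring.

The forecaster saw the structures, the changing bonds, the method and what was asked, and no number. The forecaster reasoned that the azide must bend strongly and that the alkyne must lose its linearity before much bonding is gained. It thought the methoxy group would raise the azide's donor orbitals slightly. It expected the conjugated enyne to lower the alkyne's acceptor orbital a little. The forecaster judged both effects weak, so it expected only a small reduction in the barrier. The forecaster argued that the aryl-bearing nitrogen would pay some cost in approaching the carbon with the large alkenyl group. It expected contact between the anisyl ring and the alkenyl aryl groups to offset part of that cost. The forecaster guessed a barrier from these terms.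

The forecaster judged N5 the more exposed end of the dipole and C1 the open alkyne terminus. It expected C1-N5 to be the more advanced bond at the transition state. The forecaster reasoned that C4-N9 joins the two substituted centres, and it mistakenly thought the nitrogen there less nucleophilic in this geometry, though the substituted nitrogen is the nucleophilic end of an azide. It expected C4-N9 to be the longer of the two bonds. The forecaster guessed a length for each.

Now the calculation. Behind energies and coordinates stands OrbMol v2 (a neural network potential). The potential was fitted to ωB97M-V/def2-TZVPD. Geometries and energies both include a correction from a small network trained on related steps at the potential's target DFT level. For the energies, barriers are counted from the complex of both partners, in gas-phase electronic energy.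

The calculation puts the climb at a barrier that comes to 26.6 kcal/mol. The blind forecast of 23.0 kcal/mol for the barrier was 3.6 kcal/mol too low. For the step as drawn there is an energy of reaction of -61.8 kcal/mol, between the two end minima. The start is one located arrangement of the partners, in one conformer, which need not be the lowest.

How far have the bonds come? For the bonds, Wiberg bond orders and charges are from GFN2-xTB. The two new bonds show a bond order of 0.33 for C1-N5 at the transition state and a bond order of 0.20 for C4-N9. The alkyne bond and the two azide bonds show a bond order of 2.49 for C1-C4, a bond order of 1.45 for N9-N7 and a bond order of 2.04 for N7-N5.

Lengths next. The product has a C1-N5 length of 1.36 Å at the end of the path and C4-N9 at 1.36 Å at the path's end. The computed saddle point shows C1-N5 of length 2.06 Å. The guess of 1.97 Å for C1-N5 came out 0.09 Å too short. The other new bond stands with C4-N9 of length 2.21 Å at the transition state. The guess of 2.27 Å for C4-N9 ended up 0.06 Å too long.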